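`CCC[n:6]1[n:2][n:1][c:4](C)[n:8]1`

A propyl group sits on N6 and a methyl group on C4. N8 stands between these two atoms, and N1 and N2 carry no group at all. The ring has five atoms. The reaction as drawn is `CCC[n:6]1[n:2][n:1][c:4](C)[n:8]1>>CCC[N-:6][N+:8]#[C:4]C.[N:2]#[N:1]`. As drawn, from left to right, this step is a loss of dinitrogen from a 2,5-disubstituted tetrazole to a nitrile imine. Two ring bonds break, C4-N1 and N6-N2, and N2 leaves with N1.

What may one expect from the drawing alone? From the drawing the forecaster reasoned that the ring's stabilisation must be paid before the fragments can form. It expected only slight help for the nitrile imine from the methyl and propyl groups. Both points should weigh on the barrier. The forecaster judged the step to be uphill overall despite the release of nitrogen; it concluded that the transition state should lie late, with both breaking bonds already long. The forecaster thought N6-N2 weaker than C4-N1. It argued that stretching N6-N2 should let N6 begin to build its negative charge. C4 was thought to hold N1 more firmly. The forecaster expected N6-N2 to lengthen first, with C4-N1 following. It also expected a single transition state with no distinct second stage.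

Test all this against the calculation, where barriers are counted from the minimum at the reactant end of the path; unless something else is named they are given in electronic energy, in the gas phase, at B3LYP-D3(BJ)/def2-SVP. Bond orders are Wiberg bond orders in the IAO basis.

How long are C4-N1 and N6-N2 near the start, and what bond orders do they carry? 1% into the stretch of the path in which the bonds change, the electronic energy at B3LYP-D3(BJ)/def2-SVP in the gas phase stands at 8.6 kcal/mol above the minimum at the reactant end of the path; C4-N1 is 1.37 Å long (bond order 1.30), N6-N2 is 1.41 Å long (1.21).

Where does the saddle point stand? The transition state lies at 58% of the stretch of the path in which the bonds change. The blind forecast that the transition state would be late holds: judged by how far the bond changes have come, the transition state is late.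

How high is it? The calculation gives a 44.8 kcal/mol barrier in electronic energy above the minimum at the reactant end of the path at B3LYP-D3(BJ)/def2-SVP in the gas phase. Beside it stands a 51.8 kcal/mol barrier in electronic energy above the minimum at the reactant end of the path at ωB97M-V/def2-TZVP//B3LYP-D3(BJ)/def2-SVP in the gas phase. On the height, the blind forecast of 49.0 kcal/mol for the barrier in electronic energy above the minimum at the reactant end of the path at B3LYP-D3(BJ)/def2-SVP in the gas phase was 4.2 kcal/mol too high.

As for the sequence of the two breaking bonds, the blind forecast that N6-N2 would change before C4-N1 along the path has the bond lengths leaning for it: they put N6-N2 ahead, though the lead is not wide enough on every measure for a firm call.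

And the number of stages? The forecast that the path would run in one stage holds: the path has a single stage.

Beyond the saddle point, what remains of C4-N1 and N6-N2? 73% into the stretch of the path in which the bonds change, the electronic energy at B3LYP-D3(BJ)/def2-SVP in the gas phase stands at 41.5 kcal/mol above the minimum at the reactant end of the path; C4-N1 is 2.07 Å long (bond order 0.25), N6-N2 is 2.26 Å long (0.20).

At 73% of that stretch the path is not yet at its end: the energy there lies 15.8 kcal/mol above the minimum at the product end of the path. The step comes out with a 25.7 kcal/mol reaction energy in electronic energy between the minima at the two ends of the path at B3LYP-D3(BJ)/def2-SVP in the gas phase.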